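A: The forecaster thought at once of a one-step closure on seeing `CCCC(O)C(N)=O` go to `CC1CC(O)C1(N)O`. It pictured the hydrogen crossing to the carbonyl oxygen while the carbon that gives it up attacks the carbonyl carbon.

B: Let us fix the atoms before we go on. Which is which?

A: With labels the step is `C[CH2:3]CC(O)[C:4](N)=[O:7]>>C[CH:3]1CC(O)[C:4]1(N)[OH:7]`. C3 is the chain carbon that bears the methyl group, H3 is a hydrogen on it, C4 is the amide carbon and O7 its oxygen. C3-H3 breaks, O7-H3 forms and C3-C4 forms. The product as drawn has a ring of four carbons, and C4 carries the amino group and a new hydroxyl group.

B: What did the forecaster make of the amide?

A: The forecaster reasoned that the amino group stabilises the carbonyl group by donation. It thought that the pi bond would therefore resist taking on a new carbon substituent. The methyl group on C3 was thought to help only slightly, and the forecaster judged the hydroxyl group next to C4 to be a spectator.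

B: And the geometry of the crossing?

A: The forecaster argued that closing a small ring in the same step as the hydrogen shift would force a compressed and poorly aligned arrangement. From that it expected a very high barrier. It also expected the product to lie above the reactant, and it reasoned that the transition state should then come late. In the forecaster's view the new carbon-carbon bond would be largely made there, and the carbon-hydrogen bond would be substantially stretched.

B: Good. Then to the optimised saddle point. What does it look like?

A: The reacting atoms C3, H3, O7 and C4 form a ring of four atoms, and the path runs in one stage. The calculation finds a C3-C4 distance of 2.48 Å at the transition state, against a C3-C4 distance of 1.58 Å at the product end of the path.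

B: How does that sit with the forecast?

A: For the ring-closing contact, the blind forecast of 2.12 Å for C3-C4 at the transition state was 0.36 Å too short.

B: And the bond that gives up the hydrogen?

A: It starts with a C3-H3 distance of 1.10 Å at the reactant end of the path, and the saddle point shows a C3-H3 distance of 1.87 Å at the transition state. The forecast of 1.45 Å for C3-H3 was 0.42 Å too short.

B: Where is the hydrogen by then?

A: The optimised structure has an O7-H3 distance of 1.03 Å, beside an O7-H3 distance of 0.97 Å at the product end of the path.

B: Lengths are one measure. What do the bond orders say?

A: A word on definitions: the charges are IAO charges and the bond orders are of Wiberg's kind, in the IAO basis, at B3LYP-D3(BJ)/def2-SVP. On that scale C3-H3 has made 82% of its change in bond order at the transition state, and O7-H3 has made 72% of its change in bond order.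

B: And the carbon-carbon bond?

A: C3-C4 has made 26% of its change in bond order. Also, the bond order of C3-C4 at the transition state, 0.24, is smaller than that of O7-H3, 0.63.

B: Do the charges move while the hydrogen crosses?

A: C3 goes from a charge of -0.22 e on C3 at the reactant end of the path to a charge of -0.46 e on C3 at the transition state. H3 goes from a charge of 0.13 e on H3 at the reactant end of the path to a charge of 0.34 e on H3 at the transition state.

B: What is the motion at the top of the path?

A: The saddle point has a single imaginary frequency of 880i cm-1, and C3-H3 makes up 81% of the stretching of the three forming and breaking bonds in the imaginary mode.

B: Averaged over the bonds, how far along is it?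

A: The three forming and breaking bonds have made 60% of their change in bond order on average at the transition state. On the position of the saddle point, the blind forecast that the transition state would be late holds: the saddle point is late.

B: That leaves the energies. By which convention?

A: Throughout, barriers are counted from the minimum at the reactant end of the path; unless something else is named they are given in electronic energy, in the gas phase, at ωB97M-V/def2-TZVP//B3LYP-D3(BJ)/def2-SVP. The product end comes with a reaction energy of 35.3 kcal/mol in electronic energy between the minima at the two ends of the path at ωB97M-V/def2-TZVP//B3LYP-D3(BJ)/def2-SVP in the gas phase.

B: And the climb itself?

A: The computed path has an 85.5 kcal/mol barrier in electronic energy above the minimum at the reactant end of the path at ωB97M-V/def2-TZVP//B3LYP-D3(BJ)/def2-SVP in the gas phase. As to its height, the blind forecast of 68.0 kcal/mol for the barrier in electronic energy above the minimum at the reactant end of the path at ωB97M-V/def2-TZVP//B3LYP-D3(BJ)/def2-SVP in the gas phase was 17.5 kcal/mol too low.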